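`CCOC(=O)[C:6]#[N+:1][N-:7]C.C1C[C:8](=[O:2])C1`

I start with the ring. At the transition state the reacting atoms form a ring of five atoms: C6, N1, N7, C8 and O2. I write the step down as drawn: `CCOC(=O)[C:6]#[N+:1][N-:7]C.C1C[C:8](=[O:2])C1>>CCOC(=O)[C:6]1=[N:1][N:7](C)[C:8]2(CCC2)[O:2]1`. As drawn, from left to right, this step is a 1,3-dipolar cycloaddition of a nitrile imine to a carbonyl group.

I read the left side. In `CCOC(=O)[C:6]#[N+:1][N-:7]C`, C6 carries the ester group and is joined to N1. N1 bears the formal plus charge. N7 bears the formal minus charge and carries a methyl group. In `[O:2]=[C:8]1CCC1`, C8 is the carbonyl carbon of a four-membered ring, and O2 is its oxygen.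

Now the right side. Two bonds form, C6-O2 and N7-C8. O2-C8 drops to a single bond, and C6-N1 drops from a triple to a double bond. The product `CCOC(=O)[C:6]1=[N:1][N:7](C)[C:8]2(CCC2)[O:2]1` has a new five-membered ring, and C8 belongs to that ring and to the four-membered ring.

The saddle point and the minima on both sides were optimised at B3LYP-D3(BJ)/def2-SVP. Every other level is a single point on those geometries. I have three questions. How high is the barrier at each level? What reaction energy goes with each level? How far does each level stand from the level of the geometry?

I need a convention for the energies: the level is B3LYP-D3(BJ)/def2-SVP in the gas phase, the energies are given in electronic energy and a barrier is counted from the separated molecules, unless something else is named. I take the barrier now. In the calculation, on the geometries optimised at B3LYP-D3(BJ)/def2-SVP, the saddle point's and those of the minima on both sides, the barrier in electronic energy above the separated molecules in the gas phase comes to 5.9 kcal/mol at B3LYP-D3(BJ)/def2-SVP, 5.7 kcal/mol at B3LYP-D3(BJ)/6-31G(d), 10.2 kcal/mol at B3LYP-D3(BJ)/def2-TZVP, 11.1 kcal/mol at M06-2X/6-311+G(d,p), 11.4 kcal/mol at ωB97X-D/6-311+G(d,p) and 8.7 kcal/mol at ωB97X-D/def2-SVP.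

Now the reaction energies, in the same order of levels. The calculation gives a reaction energy of -48.4 kcal/mol at B3LYP-D3(BJ)/def2-SVP in the gas phase, in electronic energy, between the separate, relaxed molecules of the two sides. Beside it stands a reaction energy of -48.1 kcal/mol at B3LYP-D3(BJ)/6-31G(d)//B3LYP-D3(BJ)/def2-SVP in the gas phase, in electronic energy, between the separate, relaxed molecules of the two sides. Next comes a reaction energy of -40.8 kcal/mol at B3LYP-D3(BJ)/def2-TZVP//B3LYP-D3(BJ)/def2-SVP in the gas phase, in electronic energy, between the separate, relaxed molecules of the two sides. I write down a reaction energy of -52.7 kcal/mol at M06-2X/6-311+G(d,p)//B3LYP-D3(BJ)/def2-SVP in the gas phase, in electronic energy, between the separate, relaxed molecules of the two sides. Then comes a reaction energy of -50.1 kcal/mol at ωB97X-D/6-311+G(d,p)//B3LYP-D3(BJ)/def2-SVP in the gas phase, in electronic energy, between the separate, relaxed molecules of the two sides. The list closes with a reaction energy of -56.0 kcal/mol at ωB97X-D/def2-SVP//B3LYP-D3(BJ)/def2-SVP in the gas phase, in electronic energy, between the separate, relaxed molecules of the two sides.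

I turn to the barrier again and measure each level against the level of the geometry. With B3LYP-D3(BJ)/def2-SVP as the reference, B3LYP-D3(BJ)/6-31G(d)//B3LYP-D3(BJ)/def2-SVP moves the barrier, counted from the separated molecules, by no more than 0.2 kcal/mol, in electronic energy in the gas phase: the two values count as about the same. Next, with B3LYP-D3(BJ)/def2-SVP as the reference, B3LYP-D3(BJ)/def2-TZVP//B3LYP-D3(BJ)/def2-SVP gives a barrier, counted from the separated molecules, that is 4.3 kcal/mol higher, in electronic energy in the gas phase. Then, with B3LYP-D3(BJ)/def2-SVP as the reference, M06-2X/6-311+G(d,p)//B3LYP-D3(BJ)/def2-SVP gives a barrier, counted from the separated molecules, that is 5.2 kcal/mol higher, in electronic energy in the gas phase. I go on: with B3LYP-D3(BJ)/def2-SVP as the reference, ωB97X-D/6-311+G(d,p)//B3LYP-D3(BJ)/def2-SVP gives a barrier, counted from the separated molecules, that is 5.5 kcal/mol higher, in electronic energy in the gas phase. Finally, with B3LYP-D3(BJ)/def2-SVP as the reference, ωB97X-D/def2-SVP//B3LYP-D3(BJ)/def2-SVP gives a barrier, counted from the separated molecules, that is 2.8 kcal/mol higher, in electronic energy in the gas phase.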